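`O=[C:5]([CH3:4])[N-:7][O:2][C:1](=O)c1ccc(Cl)cc1`

Let us start with what sits around the reacting atoms on the board. N7 carries the formal negative charge and has two neighbours. One is C5, a carbonyl carbon that also bears the methyl group C4. The other is O2, which is bonded to C1, the carbonyl carbon of a benzoyl group with a chlorine para to C1 on its ring. The anionic nitrogen therefore stands between an acetyl group and an acylated oxygen.

Written out, the step we want to think about is `O=[C:5]([CH3:4])[N-:7][O:2][C:1](=O)c1ccc(Cl)cc1>>O=[C:5]=[N:7][CH3:4].O=[C:1](c1ccc(Cl)cc1)[O-:2]`.

The step drawn here, read from left to right, is a Lossen rearrangement of an O-acyl hydroxamate anion to an isocyanate and a carboxylate ion.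

As drawn, one bond forms and two break: C4-N7 forms, while C4-C5 and N7-O2 break. The methyl group leaves C5 for N7. C5-N7 rises to a double bond, and O2 departs with the benzoyl group as a carboxylate ion.

What would one expect from these structures alone, with no energy in hand? The forecaster reasoned that a methyl group would be a poor migrant. It reasoned that the chlorine on the ring would stabilise the leaving carboxylate. It thought the nitrogen-oxygen bond would be weak and already loaded with electron density from the adjacent anion. It expected the departing charge on O2 to be well solvated. The forecaster concluded that a substrate that starts as an anion would need no additional activation for a carbon-to-nitrogen shift. For the overall change the forecaster expected a clearly downhill step. It reasoned that a weak nitrogen-oxygen bond and a carbon-carbon bond would be traded for a strong cumulated carbon-nitrogen double bond and a carbon-nitrogen single bond. It reasoned that the negative charge would move from a localized nitrogen anion to a delocalized carboxylate, though it was mistaken to call the nitrogen anion localized, since N7 shares its charge with the acetyl oxygen.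

Time to put energies on the board. The level is ωB97M-V/def2-TZVP//B3LYP-D3(BJ)/ma-def2-SVP (with p functions on hydrogen) in a conductor-like polarizable continuum model of water and the energies are given in electronic energy, unless something else is named; a barrier is counted from the reactant at its lowest located minimum; the geometries were optimised in that medium too.

For the climb to the saddle point, the calculation finds a 28.7 kcal/mol barrier in electronic energy above the reactant at its lowest located minimum at ωB97M-V/def2-TZVP//B3LYP-D3(BJ)/ma-def2-SVP (with p functions on hydrogen) in a conductor-like polarizable continuum model of water.

On the height of that climb, the blind forecast of 19.0 kcal/mol for the barrier in electronic energy above the reactant at its lowest located minimum at ωB97M-V/def2-TZVP//B3LYP-D3(BJ)/ma-def2-SVP (with p functions on hydrogen) in a conductor-like polarizable continuum model of water came out 9.7 kcal/mol too low.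

One saddle point can carry several correct numbers, so let us walk through the kinds of energy. With zero-point energy included, we write a 25.9 kcal/mol barrier in electronic energy with zero-point energy above the reactant at its lowest located minimum at ωB97M-V/def2-TZVP//B3LYP-D3(BJ)/ma-def2-SVP (with p functions on hydrogen) in a conductor-like polarizable continuum model of water. Enthalpy comes next, as a 26.5 kcal/mol barrier in enthalpy above the reactant at its lowest located minimum at ωB97M-V/def2-TZVP//B3LYP-D3(BJ)/ma-def2-SVP (with p functions on hydrogen) in a conductor-like polarizable continuum model of water.

The free energy of activation is the free energy of the saddle point minus that of the reactant, the quantity that enters the rate constant.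

The harmonic treatment yields a 24.6 kcal/mol barrier in free energy (harmonic, 1 atm) above the reactant at its lowest located minimum at ωB97M-V/def2-TZVP//B3LYP-D3(BJ)/ma-def2-SVP (with p functions on hydrogen) in a conductor-like polarizable continuum model of water. Treating the low modes after Grimme, we reach a 25.1 kcal/mol barrier in free energy (low modes after Grimme, 1 atm) above the reactant at its lowest located minimum at ωB97M-V/def2-TZVP//B3LYP-D3(BJ)/ma-def2-SVP (with p functions on hydrogen) in a conductor-like polarizable continuum model of water. Turning to the standard state, the harmonic treatment has a 24.6 kcal/mol barrier in free energy (harmonic, 1 M) above the reactant at its lowest located minimum at ωB97M-V/def2-TZVP//B3LYP-D3(BJ)/ma-def2-SVP (with p functions on hydrogen) in a conductor-like polarizable continuum model of water. The low modes after Grimme then give a 25.1 kcal/mol barrier in free energy (low modes after Grimme, 1 M) above the reactant at its lowest located minimum at ωB97M-V/def2-TZVP//B3LYP-D3(BJ)/ma-def2-SVP (with p functions on hydrogen) in a conductor-like polarizable continuum model of water.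

Now to where the step leads. The path ends at a -31.4 kcal/mol reaction energy in electronic energy between the minima at the two ends of the path at ωB97M-V/def2-TZVP//B3LYP-D3(BJ)/ma-def2-SVP (with p functions on hydrogen) in a conductor-like polarizable continuum model of water. The comparison also carries a -35.8 kcal/mol reaction energy in electronic energy between the minima at the two ends of the path at B3LYP-D3(BJ)/ma-def2-SVP (with p functions on hydrogen) in a conductor-like polarizable continuum model of water. The products show a -27.0 kcal/mol reaction energy in electronic energy between the separate, relaxed molecules of the two sides at ωB97M-V/def2-TZVP//B3LYP-D3(BJ)/ma-def2-SVP (with p functions on hydrogen) in a conductor-like polarizable continuum model of water.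

The blind forecast of -30.0 kcal/mol for the reaction energy in electronic energy between the separate, relaxed molecules of the two sides at ωB97M-V/def2-TZVP//B3LYP-D3(BJ)/ma-def2-SVP (with p functions on hydrogen) in a conductor-like polarizable continuum model of water came out 3.0 kcal/mol too low.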